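Here is the step, drawn with its reacting atoms labelled: `C[C:6](C)([C:7](N)=O)[CH2:2]N>>C[C:6](C)=[CH:2]N.N[CH:7]=O`. The bonds to make and break are these: C7-H2 forms, C2-H2 breaks, C6-C7 breaks, and C6-C2 rises to a double bond.

Look at what that asks of the starting material. C6 carries two methyl groups, the amide carbon C7 and the carbon C2. C2 carries an amino group and two hydrogens, and H2 is one of them. H2 moves over to C7, and the amide part leaves as its own small molecule, `NC=O`. What stays behind is `CC(C)=CN`. One molecule goes in, two come out, and no outside reagent is drawn.

At the saddle point the reacting atoms form a ring of four atoms. That saddle point and the minima on both sides were optimised at B3LYP-D3(BJ)/def2-SVP, and every other level here is a single point on those geometries. Anyone planning chemistry from a computed barrier needs to remember that the number belongs to a level. So how far does the number differ from one level to the next, and how high is this barrier at each of them?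

Before any number, the ground rules. The level is B3LYP-D3(BJ)/def2-SVP in the gas phase and the energies are given in electronic energy, unless something else is named; a barrier is counted from the minimum at the reactant end of the path.

Take the shifts in the order the names suggest. The level that shares the basis set of the geometry's own level comes up for a start. In the calculation, going from B3LYP-D3(BJ)/def2-SVP to B3LYP/def2-SVP//B3LYP-D3(BJ)/def2-SVP, in electronic energy in the gas phase, moves the barrier, counted from the minimum at the reactant end of the path, by 0.3 kcal/mol, which counts as about the same. The next two levels change functional and basis set at once. By the computed energies, going from B3LYP-D3(BJ)/def2-SVP to M06-2X/def2-TZVP//B3LYP-D3(BJ)/def2-SVP, in electronic energy in the gas phase, raises the barrier, counted from the minimum at the reactant end of the path, by 3.6 kcal/mol. For the remaining one, on the same geometries, going from B3LYP-D3(BJ)/def2-SVP to ωB97M-V/def2-TZVP//B3LYP-D3(BJ)/def2-SVP, in electronic energy in the gas phase, raises the barrier, counted from the minimum at the reactant end of the path, by 2.7 kcal/mol.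

What, then, are the heights themselves? As computed, with the saddle point and the minima on both sides kept as optimised at B3LYP-D3(BJ)/def2-SVP, the barrier in electronic energy above the minimum at the reactant end of the path in the gas phase comes to 78.0 kcal/mol at B3LYP-D3(BJ)/def2-SVP, 78.3 kcal/mol at B3LYP/def2-SVP, 81.6 kcal/mol at M06-2X/def2-TZVP and 80.7 kcal/mol at ωB97M-V/def2-TZVP.

Now the energy of the whole change, from `CC(C)(CN)C(N)=O` to the two products. The path carries a 21.6 kcal/mol reaction energy in electronic energy between the minima at the two ends of the path at B3LYP-D3(BJ)/def2-SVP in the gas phase. Next stands a 20.1 kcal/mol reaction energy in electronic energy between the minima at the two ends of the path at B3LYP/def2-SVP//B3LYP-D3(BJ)/def2-SVP in the gas phase. Then comes a 22.1 kcal/mol reaction energy in electronic energy between the minima at the two ends of the path at M06-2X/def2-TZVP//B3LYP-D3(BJ)/def2-SVP in the gas phase. The remaining figure is a 23.5 kcal/mol reaction energy in electronic energy between the minima at the two ends of the path at ωB97M-V/def2-TZVP//B3LYP-D3(BJ)/def2-SVP in the gas phase.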